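The forecaster could see the drawn structures, the bonds that change, the level and the medium, and it could see no number of the calculation. The reaction on its page was `CC[C:4]#[N+:3][N-:2]c1ccccc1.OC[C:1]#[CH:5]>>CC[c:4]1[n:3][n:2](-c2ccccc2)[c:1](CO)[cH:5]1`. The step drawn here, read from left to right, is a 1,3-dipolar cycloaddition of a nitrile imine to an alkyne. Partner A is `CC[C:4]#[N+:3][N-:2]c1ccccc1`, which bears N2, N3 and C4, and partner B is `[CH:5]#[C:1]CO`, which bears C1 and C5.

What do the drawings show? C4 carries an ethyl group and is bonded to N3, and N3 is bonded to N2, which carries a phenyl group. C1 carries a hydroxymethyl group and C5 carries a hydrogen, with a triple bond between them. Two bonds form, C4-C5 and N2-C1. The product holds a five-membered ring with two neighbouring nitrogens.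

What should the transition state look like? The forecaster reasoned that C4 should be the more nucleophilic and accessible end of the dipole. It reasoned that C5 should be the more electrophilic end of the alkyne. The phenyl group on N2 should spread out the negative charge and shield that atom. The forecaster concluded that C4-C5 should be the closer contact and that N2-C1 should trail it.

Where on the path should that point lie? The forecaster judged that the step should release a great deal of energy, so the transition state should sit early.

How high should the barrier be? The forecaster argued that the electronic barrier should be moderate for an alkyne with no activating group. The forecaster assumed that the ethyl and hydroxymethyl groups should perturb the step only mildly. The forecaster reasoned that bringing two molecules together should carry an entropy penalty, and that this penalty should weigh on the free energy barrier.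

Now the calculation, and first the distances. It locates a saddle point with a single imaginary frequency of 337i cm-1. The geometry there has a C4-C5 distance of 2.21 Å at the transition state. The forecast of 2.20 Å for C4-C5 proved 0.01 Å too short, which counts as a hit. For the other forming bond, the structure has an N2-C1 distance of 2.68 Å. The forecast of 2.60 Å for N2-C1 proved 0.08 Å too short, which counts as a hit. The same bonds show a C4-C5 distance of 1.42 Å at the product end of the path and an N2-C1 distance of 1.38 Å.

By bond order is meant the Wiberg bond order in the IAO basis, at B3LYP-D3(BJ)/def2-SVP. How much bonding is there at the saddle point? The new contacts show a C4-C5 bond order of 0.26 at the transition state and an N2-C1 bond order of 0.13. Among the bonds already present, the structure has a C4-N3 bond order of 2.13 and a C5-C1 bond order of 2.62. Set against the whole path, C4-C5 has made 20% of its change in bond order, and N2-C1 has made 11% of its change in bond order. On average the two forming bonds stand at 15% of their change in bond order. The blind forecast that the transition state would be early holds: the saddle point is early.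

What does the path do on either side of that point? Along the path the bonds change in one stage. As for the sequence of the two forming bonds, along the path C4-C5 changes before N2-C1. Across the saddle point itself, C4-C5 makes up 82% of the stretching of the two forming bonds in the imaginary mode, and N2-C1 makes up 18% of the stretching of the two forming bonds in the imaginary mode.

Now the energies. The setting, unless another is named: free energy (low modes after Grimme, 1 atm), ωB97M-V/def2-TZVP//B3LYP-D3(BJ)/def2-SVP, the gas phase, with a barrier measured from the separated molecules. Which orbital pair of the separate partners lies closest? The gap from the HOMO of partner A to the LUMO of partner B at B3LYP-D3(BJ)/def2-SVP, 5.8 eV, is smaller than the gap from the HOMO of partner B to the LUMO of partner A at B3LYP-D3(BJ)/def2-SVP, 6.5 eV.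

What does it cost to bend the partners into place? The electronic distortion energy of partner A at B3LYP-D3(BJ)/def2-SVP in the gas phase, 10.1 kcal/mol, is larger than that of partner B, 5.1 kcal/mol. The contact itself brings an electronic interaction energy of -20.1 kcal/mol between the two distorted partners at the transition state at B3LYP-D3(BJ)/def2-SVP in the gas phase.

What does the whole step deliver? The balance between its two sides is a reaction energy of -89.8 kcal/mol at ωB97M-V/def2-TZVP//B3LYP-D3(BJ)/def2-SVP in the gas phase, in free energy (low modes after Grimme, 1 atm), between the separate, relaxed molecules of the two sides.

And how high is the climb? The barrier in free energy (low modes after Grimme, 1 atm) above the separated molecules in the gas phase, always with the saddle point and the minima on both sides as optimised at B3LYP-D3(BJ)/def2-SVP, comes to 9.8 kcal/mol at B3LYP-D3(BJ)/def2-SVP, 16.7 kcal/mol at B3LYP/6-31G(d), 18.1 kcal/mol at M06-2X/def2-TZVP, 18.1 kcal/mol at ωB97X-D/def2-TZVP and 16.7 kcal/mol at ωB97M-V/def2-TZVP. The blind forecast of 24.0 kcal/mol for the barrier in free energy (low modes after Grimme, 1 atm) above the separated molecules at ωB97M-V/def2-TZVP//B3LYP-D3(BJ)/def2-SVP in the gas phase proved 7.3 kcal/mol too high.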